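Bonds to make and break in `[CH:2]#[N+:8][CH2-:7].COC(=O)c1ccc([C:6]#[C:4]C)cc1>>COC(=O)c1ccc([C:6]2=[C:4](C)[CH2:7][N:8]=[CH:2]2)cc1`: C2-C6 and C7-C4 form, and what gets given up is one bond's worth of each triple bond, C6-C4 and the carbon-nitrogen triple bond at C2. As drawn, from left to right, this step is a 1,3-dipolar cycloaddition of a nitrile ylide to an alkyne.

The ylide is a three-atom chain: C2, N8, C7. C2 is a terminal carbon with one hydrogen, triple-bonded to N8. N8 carries the formal plus charge and has a single bond to C7, a methylene end carrying the formal minus charge. The alkyne is internal and unsymmetrical: C4 bears a methyl group, and C6 bears a benzene ring with a methyl ester group para to the alkyne. The pairing as drawn puts C2 on the aryl-bearing carbon C6 and the methylene end C7 on the methyl-bearing carbon C4.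

New in the product is a neutral five-membered ring of one nitrogen and four carbons: C2, N8, C7, C4, C6. C6-C4 is now a ring double bond, with the aryl group on C6 and the methyl group on C4. The carbon-nitrogen bond at C2 is now a ring double bond, and C2 has its hydrogen and the new bond to C6. C7 is a ring methylene between N8 and C4.

Counted from the separated molecules: electronic energies, gas phase, geometries from B3LYP-D3(BJ)/def2-SVP throughout. The barrier of this step: 15.2 kcal/mol at B3LYP/def2-SVP; 8.9 kcal/mol at B3LYP-D3(BJ)/def2-SVP; the move, -6.3 kcal/mol. Of its class 143 steps are computed alike: for them that move has a median of -6.3 kcal/mol, and eight of ten lie between -9.1 kcal/mol and -5.2 kcal/mol: this step lies inside that span. For a next step of this class computed alike, add the class's median to its barrier at B3LYP/def2-SVP and allow 2.8 kcal/mol either way for the barrier at B3LYP-D3(BJ)/def2-SVP: the sum lay that near in eight of ten or more of the steps counted. Taken as it is, this step's barrier at B3LYP/def2-SVP misses the one at B3LYP-D3(BJ)/def2-SVP by 6.3 kcal/mol; adding the median gives 8.9 kcal/mol and leaves 0.0 kcal/mol: within the allowance. This step belongs to the 143 steps counted.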